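`c1ccc([C:6]#[N+:4][CH2-:1])cc1.Fc1ccc([C:7]#[CH:2])cc1>>Fc1ccc([C:7]2=[CH:2][CH2:1][N:4]=[C:6]2c2ccccc2)cc1`

`c1ccc([C:6]#[N+:4][CH2-:1])cc1.c1ccc([C:7]#[CH:2])nc1>>c1ccc([C:6]2=[N:4][CH2:1][CH:2]=[C:7]2c2ccccn2)cc1`

Taken from left to right as drawn, the one reaction is a 1,3-dipolar cycloaddition of a nitrile ylide to an alkyne and so is the other.

Both members start from the same nitrile ylide, and in both the other molecule on the left-hand side is a terminal alkyne. In the ylide a phenyl ring is bonded to C6, a triple bond joins C6 to N4, N4 bears the positive charge, and C1, a methylene end, bears the negative one. The alkyne has the triple bond C7-C2, with a hydrogen on C2 and the varied group on C7.

The right-hand side of each member is a single molecule with a five-membered ring that holds one nitrogen. Two new bonds close that ring: C6-C7 forms, and C1-C2 forms. No atom is lost between the two sides. The triple bond C7-C2 is a double bond on the right-hand side, and so is the triple bond between C6 and N4. The two formal charges of the ylide are gone.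

The one change from member to member is the group on C7. The 4-fluorophenyl member carries a benzene ring there, with fluorine on the ring carbon opposite the one bonded to C7. The 2-pyridyl member carries a pyridine ring, with its nitrogen right next to the ring carbon bonded to C7. On both sides of each reaction that group is bonded directly to C7, an atom whose bonds change.

Two reaction energies within 1.0 kcal/mol of each other are too close to call; otherwise the more negative one is named as the lower; structures are not part of the comparison: reactants and products are those of B3LYP-D3(BJ)/def2-SVP, and so are the harmonic frequencies; both reaction energies are defined alike: the difference between the separate, relaxed molecules of the two sides, with the left-hand side subtracted; the reaction energies compared come from the single level B3LYP-D3(BJ)/def2-SVP, for the gas phase; in the free energies the temperature is 298.15 K and each molecule is an ideal gas at 1 atm; a product that is one molecule has less free motion than the two reactants had, and only the free energy counts that loss of entropy.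

The reaction energies in electronic energy are -91.0 kcal/mol (the 4-fluorophenyl member) and -93.2 kcal/mol (the 2-pyridyl member); the 2-pyridyl member's reaction energy is the lower of the two, by 2.2 kcal/mol.

In free energy the 4-fluorophenyl member shows a reaction energy of -71.6 kcal/mol, the 2-pyridyl member one of -73.3 kcal/mol: a difference of 1.7 kcal/mol, and the 2-pyridyl member lies lower.

The difference, the 2-pyridyl member's reaction energy less the 4-fluorophenyl member's, is what a formal exchange would cost or give: the 2-pyridyl member's reaction forwards together with the 4-fluorophenyl member's backwards.

Between electronic energy and free energy the shifts in reaction energy are +19.4 kcal/mol for the 4-fluorophenyl member, +19.9 kcal/mol for the 2-pyridyl member; the difference was -2.2 kcal/mol and becomes -1.7 kcal/mol: a change of 0.5 kcal/mol.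

For this class the count runs over 175 pairs, which draw on 187 reactions: the median sizes are 19.3 kcal/mol for the shift of a reaction energy and 0.4 kcal/mol for the change of a difference; in eight pairs out of ten the change stays at 0.8 kcal/mol or less; a lower member is named in electronic energy in 99 pairs; in free energy that member stays lower in 82, gives way in none, and the call is too close in 17; that count includes this pair.

For one more pair from the class, no correction is applied: the difference in electronic energy is taken over in free energy, and eight times out of ten that misses by 0.8 kcal/mol or less; of the 99 ranked pairs the ranking survives in 82; for a single reaction energy the median shift is 19.3 kcal/mol, two times the difference's 0.4 kcal/mol or more; the 0.8 kcal/mol reflects how the differences scatter, not how accurate the harmonic treatment is.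

Carried over unchanged, this pair's difference would be off by 0.5 kcal/mol, within the 0.8 kcal/mol allowed; the ranking is the same both times: the 2-pyridyl member lies lower in electronic energy and in free energy.

How often such an estimate holds was counted on some computed cases of the class; for further cases it may hold less often.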